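An ethyl group, a methyl group and a nitro group sit on the reacting atoms of `CC[C:1](C)=[N+:5]=[N-:9].O=[N+]([O-])[CH:4]=[CH2:6]>>CC[C@:1]1(C)[N:5]=[N:9][C@H:4]([N+](=O)[O-])[CH2:6]1`. The step drawn here, read from left to right, is a 1,3-dipolar cycloaddition of a diazo compound to an alkene.

What is each molecule on the left? In the diazo compound, C1 bears the ethyl and the methyl group. C1 is double-bonded to N5, which carries a positive formal charge, and N5 is double-bonded to the terminal N9, which carries a negative formal charge. In the alkene, C4 bears the nitro group and one hydrogen, and C6 is a methylene end.

Which bonds are new on the right? C1-C6 forms and N9-C4 forms, so the two molecules become one ring of five atoms: C1, N5, N9, C4 and C6, with a double bond between N5 and N9.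

Which bonds are gone? No pair of atoms loses its link outright. C1-N5 drops to a single bond, and C6-C4 drops to a single bond. N5 and N9 carry no formal charge in the product.

What do the reacting carbons carry on the product side? C1 bears the ethyl group, the methyl group, N5 and C6, four different neighbours, and is a stereocentre. C4 bears the nitro group, one hydrogen, N9 and C6, and is a stereocentre as well; the drawing fixes the configuration at both.

The geometries come from B3LYP-D3(BJ)/def2-SVP and stay the same at both levels; electronic energies in the gas phase are used throughout; by reaction energy is meant the difference between the separate, relaxed molecules of the two sides. For this step the calculation gives a reaction energy of -28.8 kcal/mol at B3LYP/def2-SVP and of -36.5 kcal/mol at B3LYP-D3(BJ)/def2-SVP, a shift of -7.7 kcal/mol. Among the 719 steps counted for this class, the shift has a median of -7.8 kcal/mol, eight of ten from -9.7 kcal/mol to -6.3 kcal/mol; among those counted, this step lies inside that span. For a further step of this class, take 7.8 kcal/mol off the value at B3LYP/def2-SVP, and the result estimates that step's reaction energy at B3LYP-D3(BJ)/def2-SVP, usually to within 1.9 kcal/mol, that span's farthest reach from its median; it is the shift's spread that the margin measures: how near either level comes to the true value is another matter. On this step: -28.8 kcal/mol less 7.8 kcal/mol gives -36.6 kcal/mol; at B3LYP-D3(BJ)/def2-SVP the calculation gives -36.5 kcal/mol, 0.1 kcal/mol away, inside the margin.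

How often such an estimate holds was counted on some computed cases of the class; for further cases it may hold less often.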